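The four-membered ring of `CC[C:8]1=[CH:2][C:5](=O)[C@H:9]1F` is built from C8, C2, C5 and C9. C8 carries an ethyl group and is doubly bonded to C2, which bears one hydrogen. C5 is the carbonyl carbon. C9 is the saturated ring carbon, and it bears fluorine and hydrogen, so the fluorine stands directly on one end of the bond that breaks, C5-C9. The product is `CC/[C:8]([CH:2]=[C:5]=O)=[CH:9]\F`. Its ring is gone: C5-C2 rises to a double bond, C8-C9 rises to a double bond, and C2-C8 drops to a single bond. C5 keeps its oxygen and becomes the central carbon of a ketene, while the ethyl group and the fluorine stand on the two ends of the new alkene.

The step drawn here, read from left to right, is an electrocyclic ring opening of a cyclobutenone to a vinylketene.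

The forecaster reasoned that the motion would be conrotatory and that the fluorine would rotate outward. It reasoned that this sense of rotation should keep the fluorine lone pairs away from the developing terminal orbital of the breaking bond. It thought that unfolding the four-membered ring should ease the barrier as well. The ethyl group on C8 was thought to be a spectator. The forecaster reasoned that a cumulated ketene would be intrinsically less stable than the carbonyl and single bond given up. It reasoned that fluorine on an alkene carbon would add to the cost. It expected conjugation of the new fluoroalkene with the ketene to compensate in part. It concluded that the opening would be uphill.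

Energies are given in electronic energy at ωB97M-V/def2-TZVP//B3LYP-D3(BJ)/def2-SVP in the gas phase, unless something else is named, and a barrier is counted from the reactant at its lowest located minimum. For this saddle point the calculation arrives at a barrier in electronic energy above the reactant at its lowest located minimum at ωB97M-V/def2-TZVP//B3LYP-D3(BJ)/def2-SVP in the gas phase that comes to 26.0 kcal/mol. The blind forecast of 26.0 kcal/mol for the barrier in electronic energy above the reactant at its lowest located minimum at ωB97M-V/def2-TZVP//B3LYP-D3(BJ)/def2-SVP in the gas phase is exactly the calculated value and counts as a hit.

The balance between the two drawn molecules is a 0.1 kcal/mol reaction energy in electronic energy between the separate, relaxed molecules of the two sides at ωB97M-V/def2-TZVP//B3LYP-D3(BJ)/def2-SVP in the gas phase. On that quantity, the blind forecast of 9.0 kcal/mol for the reaction energy in electronic energy between the separate, relaxed molecules of the two sides at ωB97M-V/def2-TZVP//B3LYP-D3(BJ)/def2-SVP in the gas phase lies 8.9 kcal/mol over the calculated value.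

The same three structures can also be read at other levels. With the saddle point and the minima on both sides kept as optimised at B3LYP-D3(BJ)/def2-SVP, the barrier in electronic energy above the reactant at its lowest located minimum in the gas phase comes to 22.5 kcal/mol at B3LYP-D3(BJ)/def2-SVP, 25.6 kcal/mol at M06-2X/6-311+G(d,p), 27.1 kcal/mol at ωB97X-D/def2-SVP, 26.2 kcal/mol at ωB97X-D/def2-TZVP and 26.0 kcal/mol at ωB97M-V/def2-TZVP. Taking the level of the geometries as the reference, in electronic energy in the gas phase, the change from B3LYP-D3(BJ)/def2-SVP to M06-2X/6-311+G(d,p)//B3LYP-D3(BJ)/def2-SVP raises the barrier, counted from the reactant at its lowest located minimum, by 3.1 kcal/mol. In the same comparison, in electronic energy in the gas phase, the change from B3LYP-D3(BJ)/def2-SVP to ωB97X-D/def2-SVP//B3LYP-D3(BJ)/def2-SVP raises the barrier, counted from the reactant at its lowest located minimum, by 4.6 kcal/mol. Last among the levels, in electronic energy in the gas phase, the change from B3LYP-D3(BJ)/def2-SVP to ωB97X-D/def2-TZVP//B3LYP-D3(BJ)/def2-SVP raises the barrier, counted from the reactant at its lowest located minimum, by 3.8 kcal/mol.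

Three continuum treatments remain. Going from the gas phase to a conductor-like polarizable continuum model of acetonitrile at B3LYP-D3(BJ)/def2-SVP, in electronic energy, raises the barrier, counted from the reactant at its lowest located minimum, by 1.9 kcal/mol. With the second treatment of that solvent, going from the gas phase to the SMD (solvation model based on density) continuum model of acetonitrile at B3LYP-D3(BJ)/def2-SVP, in electronic energy, raises the barrier, counted from the reactant at its lowest located minimum, by 2.6 kcal/mol. Finally, going from the gas phase to the SMD (solvation model based on density) continuum model of toluene at B3LYP-D3(BJ)/def2-SVP, in electronic energy, raises the barrier, counted from the reactant at its lowest located minimum, by 1.8 kcal/mol.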